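Notes for later. `C[C:11](=[O:2])[C:10](N)=[C:3](C)C>>C[C:11]1=[C:10](N)[C:3](C)(C)[O:2]1` is the first reaction and `O=[C:9]1[NH:7][C:12](=O)[CH2:5]1>>O=[C:9]=[CH2:5].O=[C:12]=[NH:7]` is the second reaction.

Start with the first reaction. What goes in is one open-chain molecule, `C[C:11](=[O:2])[C:10](N)=[C:3](C)C`. It is a ketone joined directly to an alkene. C11 is the carbonyl carbon; it carries a methyl group and is double bonded to O2. C10 is bonded to C11, bears the amino group and is double bonded to C3. C3 carries two methyl groups. The four labelled atoms make the run O2, C11, C10, C3, with a double bond at each end of the run and a single bond in the middle.

What happens to these bonds? O2 and C3 are the two ends of that run, and at the start they are not bonded to each other. C3-O2 forms, and that closes a ring. C11-O2 drops to a single bond, C10-C11 rises to a double bond, and C10-C3 drops to a single bond. One bond forms and none breaks. The product `C[C:11]1=[C:10](N)[C:3](C)(C)[O:2]1` is a four-membered ring with one oxygen in it. New at the end are an ether link from O2 to the carbon with the two methyl groups, and a ring alkene that holds the methyl group on C11 and the amino group on C10. Gone are the carbonyl group and the open-chain alkene. The amino nitrogen and all the methyl groups keep their bonds. At the saddle point the reacting atoms form a ring of four atoms. Next come the barriers.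

Each barrier is counted from the minimum at the reactant end of the path; all stand at ωB97M-V/def2-TZVP on geometries from B3LYP-D3(BJ)/def2-SVP in the gas phase. Zero-point and thermal terms come from the frequencies at B3LYP-D3(BJ)/def2-SVP, at 298.15 K. From electronic energy to free energy, the first reaction's barrier in kcal/mol reads 48.1, 46.8 (zero-point energy added), 46.4 (enthalpy), 47.7 (free energy, harmonic, 1 atm), 47.2 (free energy, low modes after Grimme, 1 M).

Now the second reaction. What goes in is `O=[C:9]1[NH:7][C:12](=O)[CH2:5]1`, again one molecule, this time a ring from the start. The ring is made of C9, N7, C12 and C5. C9 and C12 are both carbonyl carbons, each with its own unlabelled oxygen outside the ring. N7 is bonded to both of them and carries one hydrogen, which makes the group an imide. C5 is the methylene group, also bonded to both carbonyl carbons.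

C5-C12 breaks and N7-C9 breaks. These two bonds share no atom, and with both gone the ring splits into two fragments. C5-C9 rises to a double bond and N7-C12 rises to a double bond. Two bonds break and none forms. The two carbonyl oxygens stay double bonded to their carbons, and each carbonyl carbon ends with two double bonds. The products are ketene, `O=[C:9]=[CH2:5]`, which holds C5 and C9, and isocyanic acid, `O=[C:12]=[NH:7]`, which holds N7 and C12. The hydrogen on N7 and the two on C5 stay where they are. Here too the reacting atoms form a ring of four atoms at the saddle point. Next come this reaction's barriers.

For the second reaction, in kcal/mol: 49.7 in electronic energy, 46.4 with zero-point energy, 47.0 as an enthalpy, 44.9 as a free energy (harmonic, 1 atm), 45.2 as a free energy (low modes after Grimme, 1 M).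

Now the two side by side, read off the drawings. Alike: each starts from one molecule, each has four labelled atoms, and each molecule contains a carbonyl group and a nitrogen. Unlike: the first reaction closes a four-membered ring and the second reaction opens one. The first reaction makes one bond and breaks none; the second reaction breaks two and makes none. The first reaction uses up its carbonyl group; the second reaction keeps both of its own. In the first reaction the nitrogen is a bystander in the amino group; in the second reaction the ring nitrogen is one of the labelled atoms. The second molecule has no methyl group, while the first molecule carries three. That is the list from the drawings.

On the count of molecules and on hydrogen, the second reaction's one reactant molecule ends as two molecules, the first reaction's stays one; in neither is a hydrogen among the atoms whose bonds form or break. Next comes the zero-point step. In the calculation zero-point energy shifts the second reaction's barrier by -3.3 kcal/mol and the first reaction's by -1.3 kcal/mol; 2.0 kcal/mol lies between the two steps, and the lower one is the second reaction's. And the step on from enthalpy? For that step, from enthalpy to free energy (harmonic, 1 atm) the first reaction's barrier shifts by +1.3 kcal/mol and the second reaction's by -2.1 kcal/mol; 3.4 kcal/mol lies between the two steps, and the higher one is the first reaction's. Next come other computed reactions of each sort. Among the 5,363 computed reactions in which one molecule stays one the zero-point step has a median of -2.2 kcal/mol and its first and last tenth at -3.9 kcal/mol and -0.9 kcal/mol: the first reaction's, -1.3 kcal/mol, lies between these two tenths. Among the 1,588 computed reactions in which one molecule ends as more the zero-point step has a median of -4.2 kcal/mol and its first and last tenth at -6.1 kcal/mol and -2.3 kcal/mol: the second reaction's, -3.3 kcal/mol, lies between these two tenths. One bookkeeping point on the standard state comes next. Moving the standard state from 1 atm to 1 M leaves both free-energy barriers as they are: in each reaction one species goes in and one saddle point comes out. Next comes the order of the two. By the computed numbers, the second reaction's barrier is the higher by 1.6 kcal/mol in electronic energy and the lower by 2.0 kcal/mol in free energy (low modes after Grimme, 1 M): the two have changed places. Last come other pairs of this kind. As in 66 of 100 pairs of this kind, the reaction whose molecule ends as more has the lower zero-point step.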